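The question has three parts: for the step `C[Si](C)(C)C[SiH2:2][C:8](C)=[O:6]>>C[Si](C)(C)C[SiH2:2][O:6][C:8]C`, how high is the barrier, how long are the Si2-C8 and Si2-O6 bonds at the saddle point, and where does the saddle point lie along the path?

At the first sight of the structures the forecaster thought that C8 would end up as a carbene centre. As drawn, from left to right, this step is a 1,2-shift of silicon from carbon to oxygen in an acylsilane. Read off the drawing, C8 in the reactant `C[C:8](=[O:6])[SiH2:2]C[Si](C)(C)C` carries a methyl group, a double bond to O6 and the silicon Si2, and Si2 bears two hydrogens and a methylene link to a trimethylsilyl group. In the product `C[C:8][O:6][SiH2:2]C[Si](C)(C)C` Si2 is bound to O6, and C8 keeps only the methyl group and O6 as neighbours. The Si2-C8 bond breaks, the new Si2-O6 bond forms, and the C8-O6 bond drops to a single bond. The methyl group stays on C8, and the methylene link stays on Si2.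

The forecaster reasoned that a carbene product would lie well above the acylsilane. The step should therefore be clearly endothermic. The forecaster argued that the transition state must then be late and resemble the carbene side. The forecaster pictured the carbon-oxygen bond as largely single at that point. The silicon-carbon bond was thought to be mostly broken by then. The silicon-oxygen bond was expected to be well on its way to its final length. For the distances, Si2-C8 would be stretched clearly beyond a normal silicon-carbon bond. The Si2-O6 distance should be only a bit longer than a normal silicon-oxygen single bond. The forecaster assumed that the cost of making the carbene would be passed on to the barrier.

Now the calculation, item by item. Barriers are counted from the minimum at the reactant end of the path; unless something else is named they are given in electronic energy, in the gas phase, at ωB97M-V/def2-TZVP//B3LYP-D3(BJ)/def2-SVP. The path has a single stage. What does the whole step cost? The calculation arrives at a reaction energy in electronic energy between the minima at the two ends of the path at ωB97M-V/def2-TZVP//B3LYP-D3(BJ)/def2-SVP in the gas phase that comes to 25.7 kcal/mol. And how high is the climb on the way there? The step has a barrier in electronic energy above the minimum at the reactant end of the path at ωB97M-V/def2-TZVP//B3LYP-D3(BJ)/def2-SVP in the gas phase that comes to 28.8 kcal/mol; the blind forecast of 32.0 kcal/mol for the barrier in electronic energy above the minimum at the reactant end of the path at ωB97M-V/def2-TZVP//B3LYP-D3(BJ)/def2-SVP in the gas phase came out 3.2 kcal/mol too high.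

Next come the two bonds at the silicon. The breaking bond begins with an Si2-C8 distance of 1.95 Å at the reactant end of the path and stands at an Si2-C8 distance of 2.06 Å at the transition state. The forecast of 2.30 Å for Si2-C8 came out 0.24 Å too long. The new bond comes to an Si2-O6 distance of 1.74 Å at the product end of the path. The saddle point has an Si2-O6 distance of 1.84 Å at the transition state. The forecast of 1.92 Å for Si2-O6 came out 0.08 Å too long, which counts as a hit.

How far have the bonds come at the saddle point? By bond order is meant the Wiberg bond order in the IAO basis, by charge the IAO charge, at B3LYP-D3(BJ)/def2-SVP. The optimised structure has Si2-O6 with a bond order of 0.44 at the transition state, Si2-C8 with a bond order of 0.46 and C8-O6 with a bond order of 1.59. The C8-O6 bond thus keeps more double-bond character than the forecaster pictured. The charges on the three reacting atoms belong beside these figures, each atom taken at both points. For the silicon the calculation shows 0.71 e on Si2 at the reactant end of the path and 0.95 e on Si2 at the transition state. The carbon has 0.15 e on C8 at the reactant end of the path and 0.06 e on C8 at the transition state. The oxygen has -0.39 e on O6 at the reactant end of the path and -0.46 e on O6 at the transition state. As for the progress of each bond, Si2-O6 stands at 64% of its change in bond order, and Si2-C8 stands at 51% of its change in bond order. On average the two forming and breaking bonds stand at 57% of their change in bond order. The blind forecast that the transition state would be late does not hold: the saddle point is central.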